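Here is the drawing, and I want you to look at the groups on the reacting atoms: `C=C[N:8]=[N+:4]=[N-:7].C/[CH:3]=[CH:2]/C1CCCC1>>C=C[N:8]1[N:4]=[N:7][C@H:2](C2CCCC2)[C@H:3]1C`. C3 carries a methyl group, C2 carries a cyclopentyl ring, and N8 carries a vinyl group. N7 is the end nitrogen of the azide and has no substituent. What must happen? The new bonds N8-C3 and N7-C2 form, C3-C2 and N8-N4 each drop to a single bond, and a five-membered ring closes in the product. The step drawn here, read from left to right, is a 1,3-dipolar cycloaddition of an azide to an alkene.

What would you say from the drawing alone? The forecaster reasoned that neither alkyl group pushes or pulls electrons strongly. It reasoned that no favourable polarisation would lower the barrier. The forecaster thought the alkene a sluggish partner because both of its carbons must pyramidalize. The forecaster judged that the vinyl group would stabilise the dipole and make the azide somewhat less reactive. All of this should push the barrier up. And the energy of the whole step? The forecaster reasoned that trading two pi bonds for two sigma bonds would release energy. The forecaster expected the new ring to gain no extra stabilisation. It thought the alkyl groups on the ring would trim that release.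

Now for the numbers, and first the ground rules: here the level is ωB97M-V/def2-TZVP//B3LYP-D3(BJ)/def2-SVP in the gas phase, energies are told in electronic energy and a barrier is measured from the separated molecules, save where something else is named. How high is the saddle point, then? The calculation finds a barrier of 20.8 kcal/mol above the separated molecules, in electronic energy at ωB97M-V/def2-TZVP//B3LYP-D3(BJ)/def2-SVP in the gas phase. As for that height, the blind forecast of 23.0 kcal/mol for the barrier in electronic energy above the separated molecules at ωB97M-V/def2-TZVP//B3LYP-D3(BJ)/def2-SVP in the gas phase turned out 2.2 kcal/mol too high.

Where else could you start the count? The two partners also form a complex, and the same saddle point stands at a barrier of 24.9 kcal/mol above the complex of the two partners, in electronic energy at ωB97M-V/def2-TZVP//B3LYP-D3(BJ)/def2-SVP in the gas phase. One saddle point, then, and two starting points.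

What does another method do with the same structures? On the geometries optimised at B3LYP-D3(BJ)/def2-SVP, the saddle point's and those of the minima on both sides, the barrier in electronic energy above the separated molecules in the gas phase comes to 13.8 kcal/mol at B3LYP-D3(BJ)/def2-SVP, 12.7 kcal/mol at B3LYP-D3(BJ)/6-31G(d), 19.6 kcal/mol at ωB97X-D/6-311+G(d,p) and 20.8 kcal/mol at ωB97M-V/def2-TZVP. How far does each sit from the level that made the geometries? With B3LYP-D3(BJ)/def2-SVP as the reference, B3LYP-D3(BJ)/6-31G(d)//B3LYP-D3(BJ)/def2-SVP gives a barrier, counted from the separated molecules, that is 1.1 kcal/mol lower, in electronic energy in the gas phase. With B3LYP-D3(BJ)/def2-SVP as the reference, ωB97X-D/6-311+G(d,p)//B3LYP-D3(BJ)/def2-SVP gives a barrier, counted from the separated molecules, that is 5.8 kcal/mol higher, in electronic energy in the gas phase.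

Where does the step lead?

The step ends at a reaction energy of -34.8 kcal/mol between the separate, relaxed molecules of the two sides, in electronic energy at ωB97M-V/def2-TZVP//B3LYP-D3(BJ)/def2-SVP in the gas phase. The path shows a reaction energy of -27.8 kcal/mol between the minima at the two ends of the path, in electronic energy at ωB97M-V/def2-TZVP//B3LYP-D3(BJ)/def2-SVP in the gas phase. The same path carries a reaction energy of -23.8 kcal/mol between the minima at the two ends of the path, in electronic energy at B3LYP-D3(BJ)/def2-SVP in the gas phase. The blind forecast of -22.0 kcal/mol for the reaction energy in electronic energy between the separate, relaxed molecules of the two sides at ωB97M-V/def2-TZVP//B3LYP-D3(BJ)/def2-SVP in the gas phase turned out 12.8 kcal/mol too high.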